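Notes on this one, starting from the drawing. In `c1ccc([N-:9][N+:5]#[CH:7])cc1` a phenyl ring sits on N9, N5 stands between N9 and C7, and C7 carries only a hydrogen. In `N#CC[CH:1]=[CH2:3]` C3 is a bare methylene end, while C1 carries one hydrogen and a cyanomethyl group. The whole step as drawn: `c1ccc([N-:9][N+:5]#[CH:7])cc1.N#CC[CH:1]=[CH2:3]>>N#CC[C@@H:1]1[N:9](c2ccccc2)[N:5]=[CH:7][CH2:3]1`. As drawn, from left to right, this step is a 1,3-dipolar cycloaddition of a nitrile imine to an alkene. Two bonds form: C7-C3 and N9-C1. C3-C1 drops to a single bond, and N5-C7 drops from a triple to a double bond. The product `N#CC[C@H:1]1[CH2:3][CH:7]=[N:5][N:9]1c1ccccc1` holds a five-membered ring of C1, N9, N5, C7 and C3, with the phenyl ring on N9.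

The forecaster reasoned that one methylene insulated the cyano group from the double bond, so it expected only a mild pull on the alkene and little help for the barrier. It also thought the phenyl ring on N9 would stabilise the reactant and raise the barrier somewhat. The forecaster reasoned that swapping a carbon-carbon pi bond and a dipolar triple bond for two new sigma bonds should be strongly exothermic, and it expected the lost delocalisation of the dipole to trim that somewhat.

Now the height of the climb. Here the level is ωB97M-V/def2-TZVP//B3LYP-D3(BJ)/def2-SVP in the gas phase, energies are told in electronic energy and a barrier is measured from the separated molecules, save where something else is named. The calculation finds a barrier of 4.5 kcal/mol at ωB97M-V/def2-TZVP//B3LYP-D3(BJ)/def2-SVP in the gas phase, in electronic energy, above the separated molecules. On that climb, the blind forecast of 13.0 kcal/mol for the barrier in electronic energy above the separated molecules at ωB97M-V/def2-TZVP//B3LYP-D3(BJ)/def2-SVP in the gas phase was 8.5 kcal/mol too high.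

Next, the ladder of energies for the same saddle point. The first rung shows a barrier of 5.5 kcal/mol at ωB97M-V/def2-TZVP//B3LYP-D3(BJ)/def2-SVP in the gas phase, in electronic energy with zero-point energy, above the separated molecules. The next rung shows a barrier of 5.1 kcal/mol at ωB97M-V/def2-TZVP//B3LYP-D3(BJ)/def2-SVP in the gas phase, in enthalpy, above the separated molecules. Then comes a barrier of 17.2 kcal/mol at ωB97M-V/def2-TZVP//B3LYP-D3(BJ)/def2-SVP in the gas phase, in free energy (harmonic, 1 atm), above the separated molecules.

One more treatment of the vibrations takes each vibration's entropy between that of a harmonic oscillator and that of a free rotor, the softer the vibration the closer to the rotor, and leaves the other vibrational terms harmonic. That treatment gives a barrier of 18.7 kcal/mol at ωB97M-V/def2-TZVP//B3LYP-D3(BJ)/def2-SVP in the gas phase, in free energy (low modes after Grimme, 1 atm), above the separated molecules.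

The standard state is the last rung. Here the harmonic treatment has a barrier of 15.3 kcal/mol at ωB97M-V/def2-TZVP//B3LYP-D3(BJ)/def2-SVP in the gas phase, in free energy (harmonic, 1 M), above the separated molecules. The Grimme treatment has a barrier of 16.8 kcal/mol at ωB97M-V/def2-TZVP//B3LYP-D3(BJ)/def2-SVP in the gas phase, in free energy (low modes after Grimme, 1 M), above the separated molecules.

Up to here every count began at the separated molecules. The other starting point is the complex that the two molecules form, and there the bare count is a barrier of 10.3 kcal/mol at ωB97M-V/def2-TZVP//B3LYP-D3(BJ)/def2-SVP in the gas phase, in electronic energy, above the complex of the two partners. Enthalpy from this zero gives a barrier of 9.6 kcal/mol at ωB97M-V/def2-TZVP//B3LYP-D3(BJ)/def2-SVP in the gas phase, in enthalpy, above the complex of the two partners. The free-energy count gives a barrier of 14.1 kcal/mol at ωB97M-V/def2-TZVP//B3LYP-D3(BJ)/def2-SVP in the gas phase, in free energy (harmonic, 1 M), above the complex of the two partners. With the Grimme treatment the calculation has a barrier of 12.7 kcal/mol at ωB97M-V/def2-TZVP//B3LYP-D3(BJ)/def2-SVP in the gas phase, in free energy (low modes after Grimme, 1 M), above the complex of the two partners.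

How wide is the gap between the two zeros? Counted from the complex of the two partners the barrier in electronic energy at B3LYP-D3(BJ)/def2-SVP in the gas phase is 7.2 kcal/mol higher than counted from the separated molecules. The depth of the complex is no sharp number here: in a double-zeta basis close partners borrow each other's basis functions, and that lowers both the complex and the transition state by a few kcal/mol against the separated molecules.

Last, where the step leads. The step carries a reaction energy of -62.8 kcal/mol at ωB97M-V/def2-TZVP//B3LYP-D3(BJ)/def2-SVP in the gas phase, in electronic energy, between the minima at the two ends of the path. The two ends also show a reaction energy of -57.4 kcal/mol at B3LYP-D3(BJ)/def2-SVP in the gas phase, in electronic energy, between the minima at the two ends of the path. The full count closes on a reaction energy of -70.1 kcal/mol at ωB97M-V/def2-TZVP//B3LYP-D3(BJ)/def2-SVP in the gas phase, in electronic energy, between the separate, relaxed molecules of the two sides. The blind forecast of -46.0 kcal/mol for the reaction energy in electronic energy between the separate, relaxed molecules of the two sides at ωB97M-V/def2-TZVP//B3LYP-D3(BJ)/def2-SVP in the gas phase was 24.1 kcal/mol too high.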